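`Fc1ccccc1/[N:7]=[CH:3]/[O:1][c:5]1ccccc1>>Fc1ccccc1[N:7]([CH:3]=[O:1])[c:5]1ccccc1`

`CC/[N:7]=[CH:3]/[O:1][c:5]1ccccc1>>CC[N:7]([CH:3]=[O:1])[c:5]1ccccc1`

As drawn, from left to right, either reaction is a Chapman rearrangement.

Common to the two reactions is the reacting unit: an unsubstituted phenyl ring attached through its carbon C5 to oxygen O1, O1 bonded to the carbon C3, which carries one hydrogen, and C3 joined by a double bond to nitrogen N7. Each reactant is a phenyl formimidate, with N7 bearing one other substituent. In the 2-fluorophenyl member that substituent is a benzene ring with a fluorine on the ring carbon adjacent to the one bonded to N7; in the ethyl member it is an ethyl group attached through its methylene carbon. This substituent is the one group that differs. It sits directly on N7, an atom that gains a bond in the reaction, and none of its own bonds forms or breaks as drawn. In both members C5-N7 forms and C5-O1 breaks, which carries the phenyl ring from oxygen to nitrogen. In the same step, C3-N7 drops to a single bond and O1-C3 rises to a double bond. The products are tertiary formamides, in which N7 bears C3 of the formyl group and the phenyl ring: the 2-fluorophenyl member gives the amide with the 2-fluorophenyl ring as third substituent on N7, the ethyl member the amide with the ethyl group there.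

All barriers here come from one level, B3LYP-D3(BJ)/def2-SVP, in the gas phase; for either member a barrier is the height above the reactant at its lowest located minimum; no structure is optimised anew for the other kind of energy: geometries and harmonic frequencies are those of B3LYP-D3(BJ)/def2-SVP; no lower barrier is named where the two lie within 1.0 kcal/mol; a free energy here means 298.15 K and an ideal gas at 1 atm for every molecule.

In electronic energy the barrier is 43.1 kcal/mol for the 2-fluorophenyl member and 45.3 kcal/mol for the ethyl member; between the two lies a gap of 2.2 kcal/mol, the 2-fluorophenyl member being the lower.

The 2-fluorophenyl member's barrier stands at 42.6 kcal/mol and the ethyl member's at 43.7 kcal/mol in free energy, a gap of 1.1 kcal/mol with the 2-fluorophenyl member as the lower.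

The change from electronic energy to free energy moves the 2-fluorophenyl member's barrier by -0.5 kcal/mol and the ethyl member's by -1.6 kcal/mol; with its sign, as the ethyl member's barrier less the 2-fluorophenyl member's, the gap reads +2.2 kcal/mol and then +1.1 kcal/mol: a move of 1.1 kcal/mol.

For the 178 pairs counted in this class, which 132 reactions make up, a single barrier moves by a median of 1.0 kcal/mol, the gap of a pair by a median of 0.5 kcal/mol, signs left aside; eight of ten gaps stay within 0.9 kcal/mol; among the 99 pairs with a called gap in electronic energy the order is the same in free energy for 79, the other way round for none and too close to call for 20; the count takes in this pair too.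

Turning to a further pair of the class, carry the gap over from electronic energy to free energy unchanged and allow 0.9 kcal/mol, which covers eight cases of ten; a single barrier is another matter: its median move, 1.0 kcal/mol, is at least twice the gap's, 0.5 kcal/mol; these numbers are on the change of the kind of energy alone, not on how true the harmonic treatment is.

The gap of this pair moves by 1.1 kcal/mol, which lies beyond the 0.9 kcal/mol that covers eight cases of ten; the pair's order holds: the 2-fluorophenyl member has the lower barrier in electronic energy and in free energy.

How often such an estimate holds was counted on some computed cases of the class; for further cases it may hold less often.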